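Which bonds are new and which are gone in the step `C=C[C:3]#[N+:5][O-:9].COC(=O)[C:6](Br)=[CH2:7]>>C=C[C:3]1=[N:5][O:9][CH2:7][C@:6]1(Br)C(=O)OC`? In `C=C[C:3]#[N+:5][O-:9]` a vinyl group sits on C3, the carbon of the carbon-nitrogen triple bond C3-N5; N5 carries a formal positive charge and the terminal O9 a formal negative one. In `[CH2:7]=[C:6](Br)C(=O)OC` the alkene carbon C6 bears a bromine atom and a methyl ester group, while its partner C7 is an unsubstituted methylene end. As drawn, from left to right, this step is a 1,3-dipolar cycloaddition of a nitrile oxide to an alkene. The product side holds one molecule, `C=C[C:3]1=[N:5][O:9][CH2:7][C@:6]1(Br)C(=O)OC`, with a five-membered ring of C3, N5, O9, C7 and C6. Two bonds are new: C3-C6 forms between the nitrile oxide carbon and the bromine-bearing carbon, and O9-C7 forms between the oxygen and the methylene end. No bond breaks as drawn. C3-N5 drops to a double bond, and C6-C7 drops to a single bond. The formal charges on N5 and O9 are gone from the product. C6 is now bonded to the bromine atom, the ester group, C3 and C7, and is drawn as a stereocentre. Each reaction energy is taken between the separate, relaxed molecules of the two sides; electronic energies in the gas phase are used throughout; one set of geometries, optimised at B3LYP-D3(BJ)/def2-SVP, serves both levels. This step's reaction energy is -32.2 kcal/mol at B3LYP/def2-SVP and -41.1 kcal/mol at B3LYP-D3(BJ)/def2-SVP, a shift of -8.9 kcal/mol. In this class, with 1,539 steps counted, the shift has a median of -7.3 kcal/mol, eight of ten from -8.8 kcal/mol to -5.9 kcal/mol; this step is among those counted and lies under that span. On a further step of the class, the estimate of the reaction energy at B3LYP-D3(BJ)/def2-SVP is the value at B3LYP/def2-SVP less 7.3 kcal/mol, usually to within 1.5 kcal/mol, that span's farthest reach from its median; the margin is on the shift between the two levels alone, not on how accurate either level is. Worked on this step, -32.2 kcal/mol less 7.3 kcal/mol makes -39.5 kcal/mol, where B3LYP-D3(BJ)/def2-SVP gives -41.1 kcal/mol; 1.6 kcal/mol apart, outside the margin.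

How often such an estimate holds was counted on some computed cases of the class; for further cases it may hold less often.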